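Note to self, groups at the reacting atoms first, straight off the drawing: `C[C:5]#[N+:1][CH2-:7].C[C:8]#[C:4]CC#N>>C[C:5]1=[N:1][CH2:7][C:4](CC#N)=[C:8]1C`. As drawn, from left to right, this step is a 1,3-dipolar cycloaddition of a nitrile ylide to an alkyne.

The ylide `C[C:5]#[N+:1][CH2-:7]` is a three-atom unit of C5, N1 and C7. C5 carries a methyl group and has a triple bond to N1, and C7 is a methylene end with two hydrogens. Formal charges as drawn: plus on N1, minus on C7. The alkyne `C[C:8]#[C:4]CC#N` has no hydrogen on either triple-bond carbon: C8 carries a methyl group, and C4 carries a cyanomethyl group. Right-hand side: `C[C:5]1=[N:1][CH2:7][C:4](CC#N)=[C:8]1C` is one neutral molecule built on a five-membered ring with one nitrogen. Ring order: C5, N1, C7, C4, C8. Two bonds form, C5-C8 and C7-C4. Note the pairing as drawn: the methyl-bearing C5 is joined to the methyl-bearing C8, and the methylene end C7 is joined to C4, the carbon with the cyanomethyl group. No bond breaks outright. C8-C4, a triple bond in the alkyne, is a double bond in the product, and the carbon-nitrogen triple bond of the ylide is a double bond in the ring.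

The comparison is of electronic energies in the gas phase; the geometries come from B3LYP-D3(BJ)/def2-SVP and stay the same at both levels; a reaction energy is the difference between the separate, relaxed molecules of the two sides. From B3LYP/def2-SVP to B3LYP-D3(BJ)/def2-SVP this step's reaction energy goes from -85.4 kcal/mol to -93.2 kcal/mol; the shift is -7.8 kcal/mol. In this class, with 296 steps counted, the shift has a median of -7.3 kcal/mol, eight of ten from -9.4 kcal/mol to -5.8 kcal/mol; this step, one of those counted, lies inside that span. On a further step of the class, take 7.3 kcal/mol off the value at B3LYP/def2-SVP, and the result estimates that step's reaction energy at B3LYP-D3(BJ)/def2-SVP; 2.1 kcal/mol is the margin (how far that span reaches from its median); the margin tells how well the one level can stand in for the other in this class, not how accurate either is. Applied to this step, the rule turns -85.4 kcal/mol into -92.7 kcal/mol (less 7.3 kcal/mol), against -93.2 kcal/mol at B3LYP-D3(BJ)/def2-SVP; the two values lie 0.5 kcal/mol apart, inside the margin.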